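`C1CC1[N+:6](=[CH2:1])[O-:8].c1coc([C:3]#[CH:9])c1`

I have two bonds to make, C1-C9 and O8-C3, in this reaction: `C1CC1[N+:6](=[CH2:1])[O-:8].c1coc([C:3]#[CH:9])c1>>c1coc([C:3]2=[CH:9][CH2:1][N:6](C3CC3)[O:8]2)c1`. I have nothing to break outright. C1-N6 drops to a single bond, and C9-C3 drops to a double bond. As drawn, from left to right, this step is a 1,3-dipolar cycloaddition of a nitrone to an alkyne.

Now I read the partners one at a time. In `C1CC1[N+:6](=[CH2:1])[O-:8]` the methylene carbon C1 is double-bonded to N6. N6 carries a formal positive charge, the cyclopropyl ring and O8. O8 carries a formal negative charge. In `c1coc([C:3]#[CH:9])c1` the triple bond runs between C3 and C9. C9 is the terminal carbon and holds a hydrogen. C3 holds the furan ring. C1 has to meet C9, and O8 has to meet C3.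

The product `[CH:9]1=[C:3](c2ccco2)[O:8][N:6](C2CC2)[CH2:1]1` holds a new ring of five atoms. I walk it once: C1 to C9, C9 to C3, C3 to O8, O8 to N6, N6 back to C1. The furan ring stays on C3. The cyclopropyl ring stays on N6. That settles the drawing.

Two things stay open: the place of the transition state and the order in which the new bonds change. I fix my terms now: the level is B3LYP-D3(BJ)/def2-SVP in the gas phase, the energies are given in electronic energy and a barrier is counted from the complex of the two partners, unless something else is named. Charges are IAO charges and bond orders are Wiberg bond orders in the IAO basis.

The atoms to watch are C1 and C9, with O8 and C3 beside them. 25% into the stretch of the path in which the bonds change, the electronic energy at B3LYP-D3(BJ)/def2-SVP in the gas phase stands at 11.4 kcal/mol above the complex of the two partners; C1-C9 is 2.17 Å long (bond order 0.30), O8-C3 is 2.45 Å long (0.15).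

Where does the transition state lie? 31% of the stretch of the path in which the bonds change lies before the transition state. The saddle point carries a barrier of 12.0 kcal/mol at B3LYP-D3(BJ)/def2-SVP in the gas phase, in electronic energy, above the complex of the two partners. Beside it stands a barrier of 17.0 kcal/mol at ωB97M-V/def2-TZVP//B3LYP-D3(BJ)/def2-SVP in the gas phase, in electronic energy, above the complex of the two partners.

Do C1-C9 and O8-C3 change together or one after the other? Along the path C1-C9 changes before O8-C3. C1-C9 reaches half of its change at 36% of the stretch of the path in which the bonds change, and O8-C3 reaches half of its change at 67% of that stretch.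

Which of the two new bonds has come further at the transition state? C1-C9 is further along than O8-C3 at the transition state.

How far have the bond changes come at the transition state? Judged by how far the bond changes have come at the transition state, 29% on average (under 40% early, over 60% late), the transition state is early; the per cent of the stretch says where it lies on the way, which is another measure.

Further on I look at O8 and C3 again, with C1 and C9 beside them. 99% into the stretch of the path in which the bonds change, the electronic energy at B3LYP-D3(BJ)/def2-SVP in the gas phase stands at 31.5 kcal/mol below the complex of the two partners; C1-C9 is 1.53 Å long (bond order 0.99), O8-C3 is 1.46 Å long (0.95).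

The point at 99% of that stretch is not the path's end: its energy stands 9.7 kcal/mol above the minimum at the product end of the path. The step comes out with a -41.2 kcal/mol reaction energy at B3LYP-D3(BJ)/def2-SVP in the gas phase, in electronic energy, between the minima at the two ends of the path.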